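The forecaster had the drawn structures and the bonds that change, and it had no number from the calculation. The step in question is `C[c:3]1[n:8][n:1][n:9](-c2ccccc2OC(F)(F)F)[n:7]1>>C[C:3]#[N+:7][N-:9]c1ccccc1OC(F)(F)F.[N:8]#[N:1]`. The step drawn here, read from left to right, is a loss of dinitrogen from a 2-substituted tetrazole to a nitrile imine.

The ring has five atoms. Going round it, C3 is bonded to N8, N8 to N1, N1 to N9, N9 to N7 and N7 back to C3. C3 carries the methyl group, and N9 carries a benzene ring with a trifluoromethoxy group in the ortho position. Two ring bonds break, C3-N8 and N9-N1. N8 and N1 depart as dinitrogen, while C3, N7 and N9 stay with their substituents in an open chain.

How high should the barrier be? The forecaster reasoned that the cost should be high, since the ring and two of its bonds would be sacrificed. It expected only partial repayment from the triple bonds in dinitrogen and between C3 and N7. The forecaster judged the effects of the methyl and aryl groups to be weak. It concluded that the barrier should be that of an unactivated tetrazole thermolysis.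

Which bond should stretch further? The forecaster reasoned that C3-N8 should run ahead of N9-N1, since C3 should rehybridize most readily toward the linear dipole. It pictured the departing nitrogens pivoting about N1. It expected the carbon-nitrogen bond to be the longer of the two at the transition state.

Where on the path should the transition state stand? The forecaster reasoned that the cost of the step should rule out an early transition state. It also expected the breaking bonds to be unsevered and the dinitrogen bond to be unfinished. The forecaster concluded that the transition state would be central.

What does the path itself look like in the calculation? The path has a single stage, and its saddle point carries a single imaginary frequency of 444i cm-1.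

How far does C3-N8 open? The path sets out from a C3-N8 distance of 1.36 Å at the reactant end of the path. Next comes a C3-N8 distance of 1.76 Å at the transition state. The forecast of 2.05 Å for C3-N8 turned out 0.29 Å too long.

And the other breaking bond, N9-N1? Here the calculation begins with an N9-N1 distance of 1.34 Å at the reactant end of the path and arrives at an N9-N1 distance of 2.18 Å at the transition state. For this distance, the forecast of 1.80 Å for N9-N1 turned out 0.38 Å too short.

What of the bonding itself? The bond orders are of Wiberg's kind, in the IAO basis and the charges are IAO charges, at B3LYP-D3(BJ)/def2-SVP. The breaking bonds come in with C3-N8 with a bond order of 0.55 at the transition state and N9-N1 with a bond order of 0.31. Inside the departing fragments, the structure has C3-N7 with a bond order of 1.92 and N1-N8 with a bond order of 2.50. C3-N8 has made 58% of its change in bond order, and N9-N1 has made 76% of its change in bond order. Along the path C3-N8 lags behind N9-N1. On average the two breaking bonds stand at 67% of their change in bond order at the transition state, with a synchronicity of 0.87 at the transition state. As to the place of the saddle point on the path, the blind forecast that the transition state would be central does not hold: this is a late transition state.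

What happens at N9, the atom that keeps the aryl ring? The path takes it from a charge of 0.14 e on N9 at the reactant end of the path to a charge of -0.18 e on N9 at the transition state.

That leaves the energy. Unless something else is named, barriers are counted from the reactant at its lowest located minimum and given in electronic energy, in the gas phase, at ωB97M-V/def2-TZVP//B3LYP-D3(BJ)/def2-SVP. Between the two ends of the step lies an 18.0 kcal/mol reaction energy between the separate, relaxed molecules of the two sides, in electronic energy at ωB97M-V/def2-TZVP//B3LYP-D3(BJ)/def2-SVP in the gas phase. The climb to the saddle point comes out as a barrier of 42.6 kcal/mol above the reactant at its lowest located minimum, in electronic energy at ωB97M-V/def2-TZVP//B3LYP-D3(BJ)/def2-SVP in the gas phase. The blind forecast of 45.0 kcal/mol for the barrier in electronic energy above the reactant at its lowest located minimum at ωB97M-V/def2-TZVP//B3LYP-D3(BJ)/def2-SVP in the gas phase turned out 2.4 kcal/mol too high.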